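`CC(C)(C)[C:5](=[CH2:6])[CH2:8][Se@@:1](C)=[O:9]`

A tert-butyl group sits on C5, the middle carbon of the allyl unit, and a methyl group sits on Se1, in the step drawn as `CC(C)(C)[C:5](=[CH2:6])[CH2:8][Se@@:1](C)=[O:9]>>CC(C)(C)[C:5]([CH2:6][O:9][Se:1]C)=[CH2:8]`. The step drawn here, read from left to right, is a [2,3]-sigmatropic rearrangement of an allylic sulfoxide or selenoxide (the Mislow-Evans type). Each side holds one molecule, and the two molecules are isomers. The reactant `[CH2:6]=[C:5]([CH2:8][Se@@:1](C)=[O:9])C(C)(C)C` is an allylic selenoxide. In it, C5 carries a double bond to the methylene carbon C6 and a single bond to the methylene carbon C8, and C8 is bonded to Se1. Se1 carries the oxygen O9, which is bonded to selenium alone, and Se1 is drawn as a stereocentre. The product `[CH2:8]=[C:5]([CH2:6][O:9][Se:1]C)C(C)(C)C` has its oxygen between carbon and selenium: O9 is bonded to C6 on one side and to Se1 on the other. Its selenium carries no stereo mark as drawn, and C8 is its methylene end. The new bond is C6-O9, and the bond that is lost is C8-Se1. C5-C8 rises to a double bond, C6-C5 drops to a single bond, and Se1-O9 drops to a single bond. Se1, O9, C6, C5 and C8 make up a ring of five atoms at the transition state. One set of geometries, optimised at B3LYP-D3(BJ)/def2-SVP, serves both levels; electronic energies in the gas phase are used throughout; each reaction energy is taken between the reactant and the product, each at its lowest located minimum. This step's reaction energy is -18.6 kcal/mol at B3LYP-D3(BJ)/def2-SVP and -12.2 kcal/mol at B3LYP-D3(BJ)/def2-TZVP; that is a shift of +6.4 kcal/mol. Over 139 counted steps of this class, shifts run from +6.5 kcal/mol to +13.0 kcal/mol in eight cases of ten, with a median of +11.6 kcal/mol; this step, one of those counted, lies under that span. As to a further step of the class, its reaction energy at B3LYP-D3(BJ)/def2-SVP plus 11.6 kcal/mol stands for the one at B3LYP-D3(BJ)/def2-TZVP, with a margin of 5.1 kcal/mol, that span's farthest reach from its median; the margin is on the shift between the two levels alone, not on how accurate either level is. Applied to this step, the rule turns -18.6 kcal/mol into -7.0 kcal/mol (plus 11.6 kcal/mol), where B3LYP-D3(BJ)/def2-TZVP gives -12.2 kcal/mol, 5.2 kcal/mol away, outside the margin.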